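`CN(C)C(=O)[C@@:8]1(C)[CH2:5][N:2]1[N:1]=O`

Let's stay with the left-hand structure for a moment before anything moves. The reactant holds a three-membered ring of two carbons and one nitrogen. C8 carries a methyl group and the dimethylamide group, C5 is a methylene end with its two hydrogens, and N2 carries the nitroso group through N1. We write the whole step on the board: `CN(C)C(=O)[C@@:8]1(C)[CH2:5][N:2]1[N:1]=O>>CN(C)C(=O)[C:8](C)=[CH2:5].O=[N+:1]=[N-:2]`. As drawn, from left to right, this step is a cheletropic loss of nitrous oxide from an N-nitrosoaziridine.

Reading across the arrow, C8-N2 breaks and C5-N2 breaks, so N2 leaves the ring with N1 and the oxygen. C8-C5 rises to a double bond, and N2-N1 gains double-bond character.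

What do we write down as the barrier of this step? How high is the saddle point, and from which minimum do we count it? And what becomes of that number when we keep the structures and change the energy calculation?

We fix our convention first: the level is ωB97M-V/def2-TZVP//B3LYP-D3(BJ)/def2-SVP in the gas phase and the energies are given in electronic energy, unless something else is named; a barrier is counted from the reactant at its lowest located minimum. On that footing, the calculation finds a 27.6 kcal/mol barrier in electronic energy above the reactant at its lowest located minimum at ωB97M-V/def2-TZVP//B3LYP-D3(BJ)/def2-SVP in the gas phase.

Now the starting point of the count. One molecule stands on the left, and the path itself ends on a minimum at that side, which gives us a second place to start. From that zero, the same saddle point carries a 23.6 kcal/mol barrier in electronic energy above the minimum at the reactant end of the path at ωB97M-V/def2-TZVP//B3LYP-D3(BJ)/def2-SVP in the gas phase.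

Next we turn to the level of theory, with the structures held still. On the geometries optimised at B3LYP-D3(BJ)/def2-SVP, the saddle point's and those of the minima on both sides, the barrier in electronic energy above the reactant at its lowest located minimum in the gas phase comes to 25.2 kcal/mol at B3LYP-D3(BJ)/def2-SVP, 22.2 kcal/mol at B3LYP-D3(BJ)/6-31G(d), 30.3 kcal/mol at M06-2X/6-31G(d), 28.4 kcal/mol at ωB97X-D/def2-TZVP and 27.6 kcal/mol at ωB97M-V/def2-TZVP.

We can also take these one at a time against the level of the geometries themselves. First, going from B3LYP-D3(BJ)/def2-SVP to B3LYP-D3(BJ)/6-31G(d)//B3LYP-D3(BJ)/def2-SVP, in electronic energy in the gas phase, lowers the barrier, counted from the reactant at its lowest located minimum, by 3.0 kcal/mol. Next, going from B3LYP-D3(BJ)/def2-SVP to M06-2X/6-31G(d)//B3LYP-D3(BJ)/def2-SVP, in electronic energy in the gas phase, raises the barrier, counted from the reactant at its lowest located minimum, by 5.1 kcal/mol. Then, going from B3LYP-D3(BJ)/def2-SVP to ωB97X-D/def2-TZVP//B3LYP-D3(BJ)/def2-SVP, in electronic energy in the gas phase, raises the barrier, counted from the reactant at its lowest located minimum, by 3.2 kcal/mol.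

Where does the step lead, once both ring bonds are gone? The step has a -32.4 kcal/mol reaction energy in electronic energy between the minima at the two ends of the path at B3LYP-D3(BJ)/def2-SVP in the gas phase. It also has a -29.5 kcal/mol reaction energy in electronic energy between the minima at the two ends of the path at ωB97M-V/def2-TZVP//B3LYP-D3(BJ)/def2-SVP in the gas phase.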